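What is the barrier of the step below, and where does it stand among the steps of its class? In `c1ccc([C:7]2=[CH:1][CH2:8][S:6][CH:5]=[CH:4]2)cc1>>c1ccc(/[C:7](=[CH:4]/[CH:5]=[S:6])[CH:1]=[CH2:8])cc1`, a phenyl group sits on C7, a ring carbon bonded to C1 and C4 and bearing no hydrogen. C8 is a methylene carbon between S6 and C1, and S6 has two ring bonds, to C8 and C5. C1, C4 and C5 each bear one hydrogen. The step drawn here, read from left to right, is a six-electron ring opening of a 2H-thiopyran, in which the bond from sulfur to the saturated ring carbon breaks, to an open-chain thiocarbonyl compound with a cis middle double bond. The reactant is a six-membered ring of five carbons and one sulfur, with its two double bonds at C1-C7 and C4-C5. S6-C8 breaks, which leaves S6 bonded to C5 alone. S6-C5 rises to a double bond, C8-C1 rises to a double bond and C7-C4 rises to a double bond. C1-C7 and C4-C5 each drops to a single bond. The chain that results has a methylene end at C8 and a thiocarbonyl end at S6. Electronic energies in the gas phase, barriers from the reactant at its lowest located minimum; both levels on geometries from B3LYP-D3(BJ)/def2-SVP. From B3LYP-D3(BJ)/def2-SVP to ωB97M-V/def2-TZVP this step's barrier goes from 24.5 kcal/mol to 32.5 kcal/mol: by +8.0 kcal/mol. The moves of 290 steps computed alike in its class have the median +8.0 kcal/mol; eight of ten moves range from +7.2 kcal/mol to +8.5 kcal/mol: this step lies inside that span. On a next step computed alike the B3LYP-D3(BJ)/def2-SVP barrier and the class's median together estimate the barrier that ωB97M-V/def2-TZVP would give, allowance 0.8 kcal/mol: for eight of ten or more of the counted steps the allowance was enough. For this step the sum of 24.5 kcal/mol and the median is 32.5 kcal/mol; the barrier at ωB97M-V/def2-TZVP is 32.5 kcal/mol, 0.0 kcal/mol away, within the allowance; without the median the distance is 8.0 kcal/mol. This step is one of the 290 steps counted.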